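`CO[C:4](=[CH2:7])[O:2][CH2:1]/[CH:9]=[CH:5]/NC(C)=O`

A: Six atoms make the ring in which the bonds change: C7, C4, O2, C1, C9 and C5, and at the saddle point that ring is a chair. The reactant is `[CH2:7]=[C:4](OC)[O:2][CH2:1]/[CH:9]=[CH:5]/NC(C)=O`, the product `[CH2:1]=[CH:9][C@@H:5]([CH2:7][C:4](=[O:2])OC)NC(C)=O`. C7-C5 forms and O2-C1 breaks. C4-O2 rises to a double bond, and C1-C9 rises to a double bond as well. C7-C4 drops to a single bond, and so does C9-C5.

B: What class of step is that, as drawn?

A: As drawn, from left to right, this step is a Claisen-type [3,3]-sigmatropic rearrangement of an allyl vinyl or allyl aryl ether, sulfide or amine.

B: Then how high is the barrier? And which kind of energy, counted from which point, do we mean when we say "the barrier"?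

A: Let us fix the terms. Here energies are given in electronic energy at ωB97M-V/def2-TZVP//B3LYP-D3(BJ)/def2-SVP in the gas phase, unless something else is named, and a barrier is counted from the reactant at its lowest located minimum. The step then has a barrier in electronic energy above the reactant at its lowest located minimum at ωB97M-V/def2-TZVP//B3LYP-D3(BJ)/def2-SVP in the gas phase that comes to 24.8 kcal/mol.

B: That is the electronic energy alone. Where does the zero-point energy place it?

A: Going from electronic energy to electronic energy with zero-point energy at B3LYP-D3(BJ)/def2-SVP in the gas phase lowers the barrier, counted from the reactant at its lowest located minimum, by 1.4 kcal/mol. The saddle point then carries a barrier in electronic energy with zero-point energy above the reactant at its lowest located minimum at ωB97M-V/def2-TZVP//B3LYP-D3(BJ)/def2-SVP in the gas phase that comes to 23.3 kcal/mol.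

B: And the enthalpy?

A: Here the step has a barrier in enthalpy above the reactant at its lowest located minimum at ωB97M-V/def2-TZVP//B3LYP-D3(BJ)/def2-SVP in the gas phase that comes to 23.0 kcal/mol.

B: Now the free energy.

A: Going from electronic energy to free energy (harmonic, 1 atm) at B3LYP-D3(BJ)/def2-SVP in the gas phase moves the barrier, counted from the reactant at its lowest located minimum, by 0.5 kcal/mol, which counts as about the same. The step carries a barrier in free energy (harmonic, 1 atm) above the reactant at its lowest located minimum at ωB97M-V/def2-TZVP//B3LYP-D3(BJ)/def2-SVP in the gas phase that comes to 25.3 kcal/mol.

B: What does the treatment of the low modes do to that?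

A: With the low modes handled that way, the step has a barrier in free energy (low modes after Grimme, 1 atm) above the reactant at its lowest located minimum at ωB97M-V/def2-TZVP//B3LYP-D3(BJ)/def2-SVP in the gas phase that comes to 24.2 kcal/mol.

B: One term remains, the standard state. What is it?

A: A standard state is the reference concentration of a dissolved species at which its free energy is quoted. On that reference, the step has a barrier in free energy (harmonic, 1 M) above the reactant at its lowest located minimum at ωB97M-V/def2-TZVP//B3LYP-D3(BJ)/def2-SVP in the gas phase that comes to 25.3 kcal/mol. With the low modes treated after Grimme, the step shows a barrier in free energy (low modes after Grimme, 1 M) above the reactant at its lowest located minimum at ωB97M-V/def2-TZVP//B3LYP-D3(BJ)/def2-SVP in the gas phase that comes to 24.2 kcal/mol.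

B: Now the zero of the count. Do we have two partners here, with a complex between them?

A: One molecule reacts, and the ring lies within it.

B: Then which other starting point is there?

A: The minimum at the reactant end of the path is a starting point of its own. Counted from it, the step shows a barrier in electronic energy above the minimum at the reactant end of the path at ωB97M-V/def2-TZVP//B3LYP-D3(BJ)/def2-SVP in the gas phase that comes to 20.5 kcal/mol.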